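`COc1ccc(C[S:6][O:5][CH2:3][C:7]#[CH:4])cc1`

Five atoms make up the ring of reacting atoms at the saddle point: S6, O5, C3, C7 and C4, in that order around the ring, with C4 joined back to S6. The reaction is `COc1ccc(C[S:6][O:5][CH2:3][C:7]#[CH:4])cc1>>COc1ccc(C[S@:6]([CH:4]=[C:7]=[CH2:3])=[O:5])cc1`. As drawn, from left to right, this step is a [2,3]-sigmatropic rearrangement of a propargylic sulfenate to an allenyl sulfoxide.

Take the left-hand structure. Sulfur S6 has two single bonds: one to O5 and one to a benzylic methylene carbon. That carbon is attached to a benzene ring with a methoxy group in the para position. O5 has a single bond to C3, a methylene carbon with two hydrogens. C3 is joined to C7, and C7 is the inner carbon of the triple bond C4-C7. C4 is the terminal alkyne carbon and bears one hydrogen. The benzylic carbon stays on S6 on both sides of the reaction, and the methoxy-bearing ring appears on both sides as drawn.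

One bond forms, one breaks and three change order. C4-S6 forms, a new bond from sulfur to the terminal alkyne carbon. C3-O5 breaks, so the oxygen parts from the propargylic carbon. C7-C3 rises to a double bond. The triple bond C4-C7 drops to a double bond. O5-S6 rises to a double bond.

New in the product are a sulfoxide and an allene. S6 now bears the doubly bonded O5, the benzylic carbon and C4. In the allene, C4 keeps its one hydrogen, C7 bears none, and C3 is a terminal methylene carbon with its two hydrogens. S6 is drawn with one defined configuration in the product.

In this class one molecule passes through the saddle point; level, geometries and harmonic frequencies: B3LYP-D3(BJ)/def2-SVP, gas phase; both barriers count from the reactant at its lowest located minimum. Zero-point energy is what a molecule's vibrations keep at absolute zero; a barrier takes in its change from starting point to saddle point. A correction of -1.2 kcal/mol leads from 21.0 kcal/mol in electronic energy to 19.8 kcal/mol with zero-point energy. 66 reactions of the class are counted: their median correction is -1.5 kcal/mol, and four of five run from -1.8 kcal/mol to -1.3 kcal/mol. For a further reaction of the class: its electronic barrier less 1.5 kcal/mol, margin 0.3 kcal/mol: enough in at least four of five counted reactions. Here: 19.5 kcal/mol with the median correction, 19.8 kcal/mol by the calculation: 0.3 kcal/mol apart, inside the margin.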